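`CCC[Se:4]C.C[C:7](=[O:1])[O:8][OH:3]`

Se4 carries a methyl group and a propyl chain and nothing else. C7 carries a methyl group, the carbonyl oxygen O1 and the peroxy oxygen O8, and the neighbour of O8 is O3, which holds H3. The whole step as drawn is `CCC[Se:4]C.C[C:7](=[O:1])[O:8][OH:3]>>CCC[Se@:4](C)=[O:3].C[C:7]([OH:1])=[O:8]`. As drawn, from left to right, this step is an oxidation of a selenide to the selenoxide by a peracid. Partner A is `CCC[Se:4]C`, which bears Se4, and partner B is `C[C:7](=[O:1])[O:8][OH:3]`, which bears O1, O3, H3, C7 and O8.

Reading the two sides against each other, Se4-O3 forms and H3-O1 forms, while O3-H3 breaks and O3-O8 breaks. C7-O1 drops to a single bond and O8-C7 rises to a double bond. So O3 leaves O8 and ends up on selenium, and H3 crosses to O1. That is a lot of bond work around a few atoms. Does it all happen in one go? Where does the hydrogen stand while the oxygen is being handed over? Which partner gives electrons, and what does it cost to bend each partner into shape?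

On the first question, the path has a single stage. At the saddle point the calculation has 2.32 Å for Se4-O3 and 1.72 Å for H3-O1 and 1.00 Å for O3-H3 and 1.77 Å for O3-O8 at the transition state. For comparison, the reactant side of the path has O3-O8 at 1.43 Å at the reactant end of the path and O3-H3 at 1.00 Å. The finished side has Se4-O3 at 1.68 Å at the product end of the path and H3-O1 at 1.03 Å.

Lengths alone leave open how far each bond has come. The bond orders are of Wiberg's kind, in the IAO basis and the charges are IAO charges, at B3LYP-D3(BJ)/def2-SVP. On the selenium side of the job, Se4-O3 has covered 33% of the way to its product bond order at the transition state, and O3-O8 has covered 41% of the way to its product bond order. For the hydrogen, H3-O1 has covered 11% of the way to its product bond order, and O3-H3 has covered 2% of the way to its product bond order. On average the four forming and breaking bonds stand at 22% of their change in bond order, and this is an early transition state. As for the sequence, along the path O3-O8 changes before O3-H3, and along the path H3-O1 and O3-H3 change together. The motion across the saddle point is a single imaginary frequency of 268i cm-1. O3-H3 makes up 0% of the stretching of the four forming and breaking bonds in the imaginary mode, and O3-O8 makes up 49% of the stretching of the four forming and breaking bonds in the imaginary mode.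

Now the electrons. In the calculation, partner A has given up 0.38 e of charge at the transition state, and partner B has taken up 0.38 e of charge at the transition state. On the selenium atom itself, the path has Se4 with a charge of 0.13 e at the reactant end of the path and Se4 with a charge of 0.41 e at the transition state. On the orbital side, the gap from the HOMO of partner A to the LUMO of partner B at B3LYP-D3(BJ)/def2-SVP, 5.2 eV, is smaller than the gap from the HOMO of partner B to the LUMO of partner A at B3LYP-D3(BJ)/def2-SVP, 8.2 eV.

Next comes the bill. What follows is electronic energy at ωB97M-V/def2-TZVP on geometries from B3LYP-D3(BJ)/def2-SVP in the gas phase, with each barrier counted from the complex of the two partners, wherever nothing else is named. What does the bending cost each partner? The electronic distortion energy of partner A at B3LYP-D3(BJ)/def2-SVP in the gas phase, 1.5 kcal/mol, is smaller than that of partner B, 19.9 kcal/mol. Against this cost the calculation sets an electronic interaction energy of -20.6 kcal/mol between the two distorted partners at the transition state at B3LYP-D3(BJ)/def2-SVP in the gas phase.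

How high is the step, then? The climb comes out as a barrier of 17.2 kcal/mol above the complex of the two partners, in electronic energy at ωB97M-V/def2-TZVP//B3LYP-D3(BJ)/def2-SVP in the gas phase. And where does it end? The calculation closes the path with a reaction energy of -43.4 kcal/mol between the minima at the two ends of the path, in electronic energy at ωB97M-V/def2-TZVP//B3LYP-D3(BJ)/def2-SVP in the gas phase.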